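Let us put the step on the board and read it slowly: `O=C1CC[N+:4](=[CH2:8])[N-:2]1.Fc1ccccc1[C:6]#[CH:3]>>O=C1CC[N:4]2[CH2:8][CH:3]=[C:6](c3ccccc3F)[N:2]12`. The step drawn here, read from left to right, is a 1,3-dipolar cycloaddition of an azomethine imine to an alkyne.

On the left we have a five-membered ring. It contains a carbonyl group, two methylene groups and two adjacent nitrogens. N2 carries the formal negative charge and sits right next to the carbonyl carbon. N4 carries the formal positive charge, is bonded to the ring methylene on its other side, and is doubly bonded to the methylene carbon C8 outside the ring. In the alkyne, C3 is the terminal carbon and bears a hydrogen. C6 bears a fluorophenyl group, whose fluorine stands on the benzene ring carbon next to the point of attachment.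

Now we compare the two sides of the arrow. Two new bonds appear: C8-C3 forms and N2-C6 forms. C8 and N2 are both bonded to N4, so these two atoms take up the two alkyne carbons. C8-N4 drops to a single bond. C3-C6 is drawn triple on the left and double on the right. The formal charges on N2 and N4 are gone on the right. The molecule on the right has a second five-membered ring. Its atoms are N2, N4, C8, C3 and C6, and it shares N2 and N4 with the old ring.

Let us follow the path from the reactant end, with a word on the numbers to begin with. What follows is electronic energy at B3LYP-D3(BJ)/def2-SVP in the gas phase, with each barrier counted from the complex of the two partners, wherever nothing else is named. The bond orders are of Wiberg's kind, in the IAO basis.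

Where does the transition state lie? The transition state lies at 27% of the stretch of the path in which the bonds change. We look at C8-C3 and N2-C6 there. 27% into the stretch of the path in which the bonds change, the electronic energy at B3LYP-D3(BJ)/def2-SVP in the gas phase stands at 11.3 kcal/mol above the complex of the two partners; C8-C3 is 2.10 Å long (bond order 0.38), N2-C6 is 2.59 Å long (0.15).

How high is this climb? The calculation gives an 11.3 kcal/mol barrier above the complex of the two partners, in electronic energy at B3LYP-D3(BJ)/def2-SVP in the gas phase. Beside it stands a 15.8 kcal/mol barrier above the complex of the two partners, in electronic energy at ωB97M-V/def2-TZVP//B3LYP-D3(BJ)/def2-SVP in the gas phase.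

Which of the two new bonds has come further at the saddle point? At the transition state, N2-C6 is less advanced than C8-C3.

Do C8-C3 and N2-C6 change together, or one after the other? Along the path N2-C6 lags behind C8-C3. C8-C3 has made half of its change by 33% of the stretch of the path in which the bonds change. N2-C6 has made half of its change by 70% of that stretch. The path has a single stage.

Now we turn to N2-C6 and C8-C3 once more, on the far side of the saddle point. 76% into the stretch of the path in which the bonds change, the electronic energy at B3LYP-D3(BJ)/def2-SVP in the gas phase stands at 13.0 kcal/mol below the complex of the two partners; C8-C3 is 1.55 Å long (bond order 0.95), N2-C6 is 1.94 Å long (0.62).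

The point at 76% of that stretch is not the path's end: its energy stands 34.0 kcal/mol above the minimum at the product end of the path. For the whole step we have a reaction energy that comes to -47.0 kcal/mol between the minima at the two ends of the path, in electronic energy at B3LYP-D3(BJ)/def2-SVP in the gas phase.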